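`C[SiH:6](C)[CH2:4][C:3](c1cc(F)cc(F)c1)=[O:9]`

A dimethylsilyl group, its silicon Si6 bearing one hydrogen and two methyl groups, sits on the methylene carbon C4, and C4 stands next to the ketone carbon C3 in `C[SiH:6](C)[CH2:4][C:3](c1cc(F)cc(F)c1)=[O:9]`. On the other side of the step stands `C[SiH:6](C)[O:9][C:3](c1cc(F)cc(F)c1)=[CH2:4]`.

The step drawn here, read from left to right, is a 1,3-shift of a silyl group from carbon to oxygen.

The left-hand molecule is a ketone: C3 carries a double bond to O9, a single bond to C4 and a phenyl ring with two fluorine atoms, each meta to C3. C4 has two hydrogens besides its bonds to Si6 and C3. The right-hand molecule is a silyl enol ether: O9 now links C3 to Si6, and C4 is a methylene end. The new bond on the product side is Si6-O9. Si6-C4 is lost, as Si6 passes from C4 to O9. C4-C3 rises to a double bond, and C3-O9 drops to a single bond. In the ketone, O9 has C3 as its one neighbour; in the silyl enol ether it has two neighbours, C3 and Si6.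

Reaction energies are differences between the reactant and the product, each at its lowest located minimum; the two levels differ in how the energy is computed, not in the structures: the geometries are those of B3LYP-D3(BJ)/def2-SVP; electronic energies in the gas phase are used throughout.

For this step the calculation gives a reaction energy of -7.3 kcal/mol at B3LYP-D3(BJ)/def2-SVP and of -9.7 kcal/mol at B3LYP-D3(BJ)/def2-TZVP: a shift of -2.4 kcal/mol.

Within the class, over 203 counted steps, the shift has a median of -2.5 kcal/mol, eight of ten from -3.3 kcal/mol to -1.8 kcal/mol; this step is among those counted and lies inside that span.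

With a further step of this class in hand, take 2.5 kcal/mol off the value at B3LYP-D3(BJ)/def2-SVP, and the result estimates that step's reaction energy at B3LYP-D3(BJ)/def2-TZVP, give or take 0.8 kcal/mol (how far that span reaches from its median); such a margin covers the move from one level to the other and says nothing of the error left at the second.

Worked on this step, -7.3 kcal/mol less 2.5 kcal/mol makes -9.8 kcal/mol; the value computed at B3LYP-D3(BJ)/def2-TZVP is -9.7 kcal/mol; the two values lie 0.1 kcal/mol apart, inside the margin.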